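`CO[C:3]1=[CH:5][C@@H:11]2[O:4][C:10](=O)[C@H:8]1[C:1](C)=[C:2]2OC>>CO[c:3]1[cH:5][cH:11][c:2](OC)[c:1](C)[cH:8]1.O=[C:10]=[O:4]`

`CO[C:2]1=[C:1](C)[C@H:8]2[C:10](=O)[O:4][C@@H:11]1[CH:5]=[C:3]2C(F)(F)F>>O=[C:10]=[O:4].CO[c:2]1[cH:11][cH:5][c:3](C(F)(F)F)[cH:8][c:1]1C`

Each of the two reactions drawn here, read from left to right, is a retro-Diels-Alder loss of carbon dioxide from the bicyclic adduct of a 2-pyrone and an alkyne.

The methoxy member carries a methoxy group on C3 and the trifluoromethyl member a trifluoromethyl group on that atom; every other group in the two drawings is the same. Each molecule is a bicycle built on a six-membered carbon ring. A bridge of C10 and O4 spans that ring from C8 to C11, and C10 also carries a carbonyl oxygen, which makes the bridge a lactone. C8 and C11 are the bridgeheads, each with one hydrogen. The carbon ring holds two double bonds, C3-C5 and C1-C2. In both members C1 bears a methyl group and C2 a methoxy group.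

Two bonds break, C8-C10 and C11-O4, and no new bond forms between separate atoms. The bridge departs as carbon dioxide, and O4-C10 rises to a double bond. The changed group stands next to C8, which loses a bond, and two bonds away from C11, which loses the other; C3 itself keeps its neighbours. The carbon ring ends as a benzene ring. The methoxy member gives a benzene with methoxy groups on C2 and C3, opposite each other, and a methyl group on C1. The trifluoromethyl member gives the same ring with the trifluoromethyl group on C3, opposite the methoxy group on C2, and the methyl group on C1.

For either member a barrier is the height above the reactant at its lowest located minimum; the level B3LYP-D3(BJ)/def2-SVP and the gas phase apply to every barrier here; each structure is optimised at B3LYP-D3(BJ)/def2-SVP, and the harmonic frequencies are computed on it at the same level; at 1.0 kcal/mol or less a gap counts as too close to call; the free energies are for 298.15 K, each molecule taken as an ideal gas at 1 atm.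

In electronic energy, the methoxy member has a barrier of 13.5 kcal/mol and the trifluoromethyl member one of 15.7 kcal/mol, a gap of 2.2 kcal/mol with the methoxy member as the lower.

In free energy the barrier is 11.6 kcal/mol for the methoxy member and 13.4 kcal/mol for the trifluoromethyl member: the methoxy member has the lower barrier, by 1.8 kcal/mol.

Between electronic energy and free energy the two barriers move by -1.9 kcal/mol (the methoxy member) and -2.3 kcal/mol (the trifluoromethyl member); the gap, the trifluoromethyl member's barrier less the methoxy member's, goes from +2.2 kcal/mol to +1.8 kcal/mol: a move of 0.4 kcal/mol.

Across 329 counted pairs of 247 reactions in this class, 1.9 kcal/mol is the median size of a barrier's move and 0.2 kcal/mol that of a gap's; eight of ten gaps move by 0.4 kcal/mol or less; where the gap is called in electronic energy, in 129 pairs, the order holds in free energy in 103, turns in none and is too close to call in 26; this pair is among those counted.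

If a further pair of this class is in question, the gap in free energy is usually found within 0.4 kcal/mol of the gap in electronic energy; against a gap's 0.2 kcal/mol, a barrier's own median move is 1.9 kcal/mol: twice as much or more; the 0.4 kcal/mol comes from the spread of the gaps' moves and says nothing of the error of the harmonic treatment.

This pair's gap moves by 0.4 kcal/mol, within the allowance of 0.4 kcal/mol; the pair's order holds: the methoxy member has the lower barrier in electronic energy and in free energy.

How often such an estimate holds was counted on some computed cases of the class; for further cases it may hold less often.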